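`COC(OC)[C@H:4]1[C:3](=O)[CH:9]=[C:8]1c1ccccc1`

The bonds to be made and broken all lie among four carbon atoms, C3, C4, C8 and C9, in the reaction `COC(OC)[C@H:4]1[C:3](=O)[CH:9]=[C:8]1c1ccccc1>>COC(OC)/[CH:4]=[C:8](\c1ccccc1)[CH:9]=[C:3]=O`. The step drawn here, read from left to right, is an electrocyclic ring opening of a cyclobutenone to a vinylketene.

The reactant, `COC(OC)[C@H:4]1[C:3](=O)[CH:9]=[C:8]1c1ccccc1`, has these four atoms as its four-membered ring. C3 is the carbonyl carbon of the ring, bonded to the ketone oxygen and to its ring neighbours C4 and C9. C4 is the stereocentre as drawn: it carries one hydrogen and the dimethoxymethyl group, whose carbon bears two methoxy groups, and its second ring neighbour is C8. C8 carries the phenyl group, and C9 carries one hydrogen. The ring's carbon-carbon double bond is C9-C8, and the three other ring bonds are drawn single.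

One bond breaks: C3-C4, the ring bond between the carbonyl carbon and the stereocentre. The three other changes concern bonds that are already present. C3-C9 rises to a double bond, C8-C4 rises to a double bond, and C9-C8 drops to a single bond. The dimethoxymethyl group, the phenyl group and the ketone oxygen each remain on the atom that held them in the reactant.

The product, `COC(/[CH:4]=[C:8](/[CH:9]=[C:3]=O)c1ccccc1)OC`, is an open chain with a new ketene unit and a new alkene. C3 now bears two double bonds, one to its oxygen and one to C9, and it carries no other substituent. C4 is a doubly bonded carbon with its hydrogen and the dimethoxymethyl group, and the drawn geometry places that group cis to the phenyl group on C8.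

In this class one molecule passes through the saddle point; level, geometries and harmonic frequencies: B3LYP-D3(BJ)/def2-SVP, gas phase; both barriers count from the reactant at its lowest located minimum. The energy that vibrations keep at absolute zero, the zero-point energy, differs between starting point and saddle point: that difference is added. 26.0 kcal/mol in electronic energy, 24.1 kcal/mol with zero-point energy: a correction of -1.9 kcal/mol. 606 reactions counted for the class: a median correction of -1.7 kcal/mol, four in five between -1.9 kcal/mol and -1.5 kcal/mol. What to try on a further reaction of the class: take off 1.7 kcal/mol, allow a margin of 0.2 kcal/mol; at least four cases in five stayed inside that. 26.0 kcal/mol less 1.7 kcal/mol leaves 24.3 kcal/mol; computed: 24.1 kcal/mol; the gap, 0.2 kcal/mol, lies inside the margin.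

How often such an estimate holds was counted on some computed cases of the class; for further cases it may hold less often.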